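The bonds to be made and broken carry their atom labels in the reaction as drawn: `COC(=O)[C:10]1=[C:9](c2ccc(C#N)cc2)[N:1](C)[C:6](=[O:7])[C:3]1=[O:2]>>COC(=O)[C:10](/[C:9](c1ccc(C#N)cc1)=[N:1]/C)=[C:3]=[O:2].[C-:6]#[O+:7]`. The step drawn here, read from left to right, is a loss of carbon monoxide from a pyrrole-2,3-dione to an imidoylketene.

Two bonds have to break: N1-C6 and C6-C3. Nothing forms between atoms that were apart in the reactant; the other changes are changes of order along bonds already there. The reactant `COC(=O)[C:10]1=[C:9](c2ccc(C#N)cc2)[N:1](C)[C:6](=[O:7])[C:3]1=[O:2]` is a ring of five atoms: N1, C6, C3, C10 and C9 in that sequence, closed by the bond from C9 back to N1. N1 carries a methyl group and is bonded to C6 and C9. C6 is a carbonyl carbon with O7 on it, and it stands between N1 and C3. C3 is a second carbonyl carbon with O2 on it, bonded to C6 and C10. C10 carries the methyl ester group, and C9 carries the aryl ring with its cyano group para to the point of attachment. C10-C9 is the one double bond among the ring atoms. Once C6 is lost with its oxygen, the ring is open. C6 leaves with O7 as `[C-:6]#[O+:7]`, and C6-O7 goes from the double bond of the reactant to the triple bond drawn in carbon monoxide. In the open chain `C/[N:1]=[C:9](/[C:10](=[C:3]=[O:2])C(=O)OC)c1ccc(C#N)cc1`, N1-C9 rises to a double bond: an imine, with the methyl group on N1 and the aryl ring on C9. C10-C9 drops to a single bond, and C3-C10 rises to a double bond. C10 now bears the ester group and C9, and C3 bears O2 and C10 as the ketene end.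

Gas phase, electronic energies, barriers from the reactant at its lowest located minimum; the geometries come from B3LYP-D3(BJ)/def2-SVP. The barrier of this step: 44.8 kcal/mol at B3LYP-D3(BJ)/def2-SVP; 39.6 kcal/mol at B3LYP-D3(BJ)/def2-TZVP; the move, -5.2 kcal/mol. That move has a median of -5.1 kcal/mol in its class (125 steps computed alike) and runs from -5.6 kcal/mol to -4.6 kcal/mol in eight of ten: this step lies inside that span. For a next step of this class computed alike: add the class's median to the barrier at B3LYP-D3(BJ)/def2-SVP and allow for 0.5 kcal/mol: in eight of ten or more of these steps the sum lay that near the barrier at B3LYP-D3(BJ)/def2-TZVP. On this step itself 44.8 kcal/mol with the median added gives 39.7 kcal/mol, 0.1 kcal/mol from the 39.6 kcal/mol at B3LYP-D3(BJ)/def2-TZVP: within that allowance; without the median added the miss is 5.2 kcal/mol; this step is itself among the 125 steps counted.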